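Let us start at the board with the ring of five reacting atoms at the saddle point, and with the whole reaction beside it: `C1CCC(/[CH:6]=[S+:2]/[O-:3])C1.C[C:9]#[C:4]Br>>C[C:9]1=[C:4](Br)[C@@H:6](C2CCCC2)[S:2][O:3]1`. Going round that ring, we read C6, S2, O3, C9 and C4. On the left, C6 carries the cyclopentyl ring and a double bond to S2, while S2 bears the formal positive charge and O3 the formal negative one. The alkyne carries a methyl group on C9 and bromine on C4. On the right, two bonds have formed, C6-C4 and O3-C9, and the ring is closed. C6-S2 drops to a single bond, and C4-C9 drops to a double bond.

As drawn, from left to right, this step is a 1,3-dipolar cycloaddition of a sulfine (a thiocarbonyl oxide) to an alkyne.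

So what do we ask? How high does the saddle point stand above the separated molecules, and how far does that number differ from one level to the next? What becomes of the reaction energy across the same levels?

The saddle point and the minima on both sides are optimised at B3LYP-D3(BJ)/def2-SVP, and every other level we discuss is a single point on those geometries. For the numbers, the level is B3LYP-D3(BJ)/def2-SVP in the gas phase and the energies are given in electronic energy, unless something else is named; a barrier is counted from the separated molecules. We begin with the geometry's own level, where the calculation gives a 9.6 kcal/mol barrier in electronic energy above the separated molecules at B3LYP-D3(BJ)/def2-SVP in the gas phase. Between the two sides of the reaction stands a -71.8 kcal/mol reaction energy in electronic energy between the separate, relaxed molecules of the two sides at B3LYP-D3(BJ)/def2-SVP in the gas phase.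

Now the single points, taken one name after another. Two of them carry the functional name of the geometry's own level. The first keeps the basis set and leaves out the dispersion term. This single point yields a 20.3 kcal/mol barrier in electronic energy above the separated molecules at B3LYP/def2-SVP//B3LYP-D3(BJ)/def2-SVP in the gas phase. For the whole step we find a -61.3 kcal/mol reaction energy in electronic energy between the separate, relaxed molecules of the two sides at B3LYP/def2-SVP//B3LYP-D3(BJ)/def2-SVP in the gas phase. At B3LYP-D3(BJ)/def2-SVP, in electronic energy, the D3(BJ) dispersion term lowers the barrier, counted from the separated molecules, by 10.7 kcal/mol.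

The second keeps the dispersion term and takes a different basis set. Here the saddle point stands at a 9.8 kcal/mol barrier in electronic energy above the separated molecules at B3LYP-D3(BJ)/6-31G(d)//B3LYP-D3(BJ)/def2-SVP in the gas phase. The two sides are separated by a -70.4 kcal/mol reaction energy in electronic energy between the separate, relaxed molecules of the two sides at B3LYP-D3(BJ)/6-31G(d)//B3LYP-D3(BJ)/def2-SVP in the gas phase. In electronic energy in the gas phase, the change from B3LYP-D3(BJ)/def2-SVP to B3LYP-D3(BJ)/6-31G(d)//B3LYP-D3(BJ)/def2-SVP moves the barrier, counted from the separated molecules, by 0.2 kcal/mol, which counts as about the same.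

Next we change the functional name and use two basis sets in turn. With the basis set of the geometry's own level, we obtain a 10.0 kcal/mol barrier in electronic energy above the separated molecules at PBE0-D3(BJ)/def2-SVP//B3LYP-D3(BJ)/def2-SVP in the gas phase. The whole step comes to a -78.3 kcal/mol reaction energy in electronic energy between the separate, relaxed molecules of the two sides at PBE0-D3(BJ)/def2-SVP//B3LYP-D3(BJ)/def2-SVP in the gas phase. In electronic energy in the gas phase, the change from B3LYP-D3(BJ)/def2-SVP to PBE0-D3(BJ)/def2-SVP//B3LYP-D3(BJ)/def2-SVP moves the barrier, counted from the separated molecules, by 0.5 kcal/mol, which counts as about the same.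

We keep that name and change the basis set. This single point yields a 17.8 kcal/mol barrier in electronic energy above the separated molecules at PBE0-D3(BJ)/def2-TZVP//B3LYP-D3(BJ)/def2-SVP in the gas phase. For the two sides we write down a -60.5 kcal/mol reaction energy in electronic energy between the separate, relaxed molecules of the two sides at PBE0-D3(BJ)/def2-TZVP//B3LYP-D3(BJ)/def2-SVP in the gas phase. In electronic energy in the gas phase, the change from B3LYP-D3(BJ)/def2-SVP to PBE0-D3(BJ)/def2-TZVP//B3LYP-D3(BJ)/def2-SVP raises the barrier, counted from the separated molecules, by 8.2 kcal/mol.

One level remains, with a third functional name and the basis set of the geometry's own level. On the board goes a 16.0 kcal/mol barrier in electronic energy above the separated molecules at ωB97X-D/def2-SVP//B3LYP-D3(BJ)/def2-SVP in the gas phase. Beside it we write a -74.8 kcal/mol reaction energy in electronic energy between the separate, relaxed molecules of the two sides at ωB97X-D/def2-SVP//B3LYP-D3(BJ)/def2-SVP in the gas phase. In electronic energy in the gas phase, the change from B3LYP-D3(BJ)/def2-SVP to ωB97X-D/def2-SVP//B3LYP-D3(BJ)/def2-SVP raises the barrier, counted from the separated molecules, by 6.4 kcal/mol.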